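The heavy atoms of the bonds to be made and broken carry their labels in the reaction as drawn: `CC(N)[CH2:6][NH:7][CH:8](C)[CH:4](C)C>>C[C@@H](N)/[CH:6]=[NH+:7]\[CH-:8]C.C[CH2:4]C`. By its class are meant the steps of two public data sets, computed anew, that share its pattern of bonds formed, broken and changed in order between the same elements.

Which bonds are they? One bond forms, C4-H6. Two bonds break, C8-C4 and C6-H6. Hydrogen H6 leaves C6 and ends up on C4, and C4 parts from C8. No outside partner takes part: one molecule enters the step and two leave it. At the saddle point the reacting atoms form a ring of five atoms.

What is the starting molecule? The reactant `CC(N)[CH2:6][NH:7][CH:8](C)[CH:4](C)C` is an open-chain diamine. The nitrogen that matters for this step is N7, which carries one hydrogen and is bonded to C6 and C8.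

What sits at each reacting carbon? C6 is a methylene carbon: besides N7 it bears H6, a second hydrogen and a carbon that holds a methyl group and a primary amino group. None of the bonds of that amino group changes in the step. C8 bears one hydrogen, a methyl group, N7 and C4. C4 bears one hydrogen and two methyl groups, an isopropyl group attached to C8.

What is new in the products? The hydrocarbon is propane, `C[CH2:4]C`, and C4 now bears the former H6 in place of C8. The other product is `C[CH-:8]/[NH+:7]=[CH:6]\[C@@H](C)N`. C6-N7 rises to a double bond, and C6 keeps one hydrogen. N7 bears a formal positive charge. C8, bonded to N7, a methyl group and one hydrogen, bears a formal negative charge, and the molecule as a whole is neutral.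

The geometries come from B3LYP-D3(BJ)/def2-SVP; the barriers, electronic energies in the gas phase, count from the minimum at the reactant end of the path. +0.6 kcal/mol: by so much this step's barrier moves from M06-2X/def2-TZVP, 84.0 kcal/mol, to ωB97M-V/def2-TZVP, 84.6 kcal/mol. The 79 steps of its class computed alike show +0.4 kcal/mol in the median for that change, eight of ten between -0.1 kcal/mol and +0.8 kcal/mol: this step lies inside that span. A small median move, +0.4 kcal/mol: what counts on a next step of this class computed alike is the allowance, 0.5 kcal/mol around the barrier at M06-2X/def2-TZVP with the median added: it held in eight of ten or more of these steps. For this step too the sum came within the allowance: 84.4 kcal/mol, 0.2 kcal/mol from its barrier at ωB97M-V/def2-TZVP; with nothing added the two barriers lie 0.6 kcal/mol apart; this step is itself among the 79 steps counted.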